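Groups first, straight off the drawing: `C/[N:7]=[CH:3]/[O:8][C:4](=O)c1c(F)c(F)c(F)c(F)c1F>>C[N:7]([CH:3]=[O:8])[C:4](=O)c1c(F)c(F)c(F)c(F)c1F`. The step drawn here, read from left to right, is a Mumm rearrangement.

Left side: N7 carries a methyl group and is double-bonded to C3. C3 has one hydrogen and a single bond to O8. O8 in turn is singly bonded to C4, a carbonyl carbon that also carries a pentafluorophenyl group. The ring carbon attached to C4 has no fluorine of its own, and each of the other five ring carbons has one, so fluorine-bearing carbons flank that attachment point on both sides. Read as a whole, the left molecule is a formimidate whose oxygen bears a pentafluorobenzoyl group. N7 and C4 have no bond between them here; the chain that connects them runs N7, C3, O8, C4.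

Right side: an imide, an isomer of the left molecule, with no formal charge on either side. N7 has three carbon neighbours: the methyl carbon, C3 and C4. C3 is a formyl carbon, with its hydrogen and O8 as the carbonyl oxygen. C4 is the carbonyl carbon of the pentafluorobenzoyl group, attached through nitrogen.

Bond changes, as drawn: N7-C4 is the new bond on the product side, and O8-C4 is lost, which means C4 passes from O8 to N7. C3-O8 rises to a double bond. C3-N7 drops to a single bond.

Reaction energies are differences between the reactant and the product, each at its lowest located minimum; all energies are electronic energies in the gas phase; both levels are run on one set of geometries, from B3LYP-D3(BJ)/def2-SVP. From B3LYP/def2-SVP to B3LYP-D3(BJ)/def2-SVP this step's reaction energy goes from -22.0 kcal/mol to -22.7 kcal/mol; the shift is -0.7 kcal/mol. For this class (147 counted steps), the same change of level shifts the reaction energy by -2.5 kcal/mol in the median, by -3.3 kcal/mol to -1.1 kcal/mol in eight of ten; among those counted, this step lies over that span. Given a further step of the class, take 2.5 kcal/mol off its reaction energy at B3LYP/def2-SVP to estimate the one at B3LYP-D3(BJ)/def2-SVP, usually to within 1.4 kcal/mol (how far that span reaches from its median); the margin tells how well the one level can stand in for the other in this class, not how accurate either is. Worked on this step, -22.0 kcal/mol less 2.5 kcal/mol makes -24.5 kcal/mol; the calculation at B3LYP-D3(BJ)/def2-SVP has -22.7 kcal/mol; the difference, 1.8 kcal/mol, is outside the margin.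

How often such an estimate holds was counted on some computed cases of the class; for further cases it may hold less often.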